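I start with what is drawn. The reactant is `C[C:4](=O)[NH:2]C[C:7](O)=[CH2:9]`. N2 carries a hydrogen and sits between the acetyl carbon C4 and a methylene group. That methylene group leads on to C7. C7 bears a hydroxyl group and a double bond to the terminal methylene C9. C4 holds a methyl group and the carbonyl oxygen.

Now the product, `C[C:4](=O)[CH2:9][C@@:7]1(O)C[NH:2]1`. C4 is attached to C9. N2 is attached to C7. I commit to the bond list. C4-C9 forms. N2-C7 forms. N2-C4 breaks. C7-C9 drops to a single bond. N2, C7 and the methylene group between them make a ring of three atoms in the drawn product. The acetyl group has moved from nitrogen to carbon.

At the saddle point the reacting atoms N2, C4, C9 and C7 form a ring of four atoms. The saddle point and the minima on both sides were optimised at B3LYP-D3(BJ)/def2-SVP. Every other level is a single point on those structures.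

Two things are open. How far does the barrier differ when I change the level? How high is it at each level?

I need a convention before any energy: barriers are counted from the minimum at the reactant end of the path; unless something else is named they are given in electronic energy, in the gas phase, at B3LYP-D3(BJ)/def2-SVP.

Shifts come before absolute values. I begin by leaving out the dispersion term and keeping the basis set: going from B3LYP-D3(BJ)/def2-SVP to B3LYP/def2-SVP//B3LYP-D3(BJ)/def2-SVP, in electronic energy in the gas phase, moves the barrier, counted from the minimum at the reactant end of the path, by 1.0 kcal/mol, which counts as about the same. Next I take the second level, with its own basis set: going from B3LYP-D3(BJ)/def2-SVP to M06-2X/def2-TZVP//B3LYP-D3(BJ)/def2-SVP, in electronic energy in the gas phase, moves the barrier, counted from the minimum at the reactant end of the path, by 0.1 kcal/mol, which counts as about the same. Then the third: going from B3LYP-D3(BJ)/def2-SVP to ωB97M-V/def2-TZVP//B3LYP-D3(BJ)/def2-SVP, in electronic energy in the gas phase, lowers the barrier, counted from the minimum at the reactant end of the path, by 1.4 kcal/mol.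

Now the barriers themselves, in that order of levels: keeping the structures of the saddle point and of the minima on both sides as B3LYP-D3(BJ)/def2-SVP gave them, the barrier in electronic energy above the minimum at the reactant end of the path in the gas phase is 71.5 kcal/mol at B3LYP-D3(BJ)/def2-SVP, 72.5 kcal/mol at B3LYP/def2-SVP, 71.6 kcal/mol at M06-2X/def2-TZVP and 70.1 kcal/mol at ωB97M-V/def2-TZVP.

What does the step cost or return from minimum to minimum? For the geometry's own level the computation yields a reaction energy in electronic energy between the minima at the two ends of the path at B3LYP-D3(BJ)/def2-SVP in the gas phase that comes to 25.7 kcal/mol. Dropping the dispersion term, I find a reaction energy in electronic energy between the minima at the two ends of the path at B3LYP/def2-SVP//B3LYP-D3(BJ)/def2-SVP in the gas phase that comes to 26.2 kcal/mol. The second level has a reaction energy in electronic energy between the minima at the two ends of the path at M06-2X/def2-TZVP//B3LYP-D3(BJ)/def2-SVP in the gas phase that comes to 20.9 kcal/mol. The third level has a reaction energy in electronic energy between the minima at the two ends of the path at ωB97M-V/def2-TZVP//B3LYP-D3(BJ)/def2-SVP in the gas phase that comes to 21.8 kcal/mol.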